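`c1ccc([N-:9][N+:4]#[CH:6])cc1.COC(=O)OC[C:5]#[CH:3]>>COC(=O)OC[c:5]1[n:9](-c2ccccc2)[n:4][cH:6][cH:3]1`

`Cl[C:6]#[N+:4][N-:9]c1ccccc1.COC(=O)OC[C:5]#[CH:3]>>COC(=O)OC[c:5]1[n:9](-c2ccccc2)[n:4][c:6](Cl)[cH:3]1`

One class holds both reactions shown: taken from left to right as drawn, either one is a 1,3-dipolar cycloaddition of a nitrile imine to an alkyne.

The alkyne is the same in both reactions: a terminal triple bond C3-C5, with a hydrogen on C3 and, on C5, a methylene carrying the methyl carbonate. The other partner has the same frame in both as well: a phenyl ring on N9, then N4, then C6, with N9 drawn negative, N4 drawn positive and C6-N4 drawn as a triple bond. These two separate molecules stand on the left-hand side of the hydrogen member and of the chloro member. One molecule stands on the right-hand side of each: a pyrazole, a five-membered ring of N9, N4, C6, C3 and C5, with the phenyl ring on N9 and the carbonate arm on C5.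

Two bonds form, C6-C3 and N9-C5, and they close the ring. No pair of atoms comes apart. The triple bonds drawn at C6-N4 and C3-C5 are gone from the right-hand side, where both are ring bonds. The formal charges on N9 and N4 are gone as well.

The one group that changes sits on C6: the hydrogen member has a hydrogen there, the chloro member a chlorine. On each side it stands directly on an atom whose bonds change. On the left-hand side that atom is the carbon end of the C6-N4 triple bond; on the right-hand side it is the ring carbon between N4 and C3.

Neither kind of energy has structures of its own: structures and harmonic frequencies are those of B3LYP-D3(BJ)/def2-SVP; a reaction energy is, for both members, the difference between the separate, relaxed molecules of the two sides, left-hand side subtracted from right-hand side; the four reaction energies are computed at B3LYP-D3(BJ)/def2-SVP for the gas phase; lower means more negative or less positive, and a lower member is named only where the two differ by more than 1.0 kcal/mol; in the zero-point-corrected energy each molecule's electronic energy is raised by the zero-point energy of its harmonic vibrations. The reaction energies in electronic energy are -112.0 kcal/mol (the hydrogen member) and -117.0 kcal/mol (the chloro member): a difference of 5.0 kcal/mol, and the chloro member lies lower. In the zero-point-corrected energy the hydrogen member shows a reaction energy of -105.4 kcal/mol, the chloro member one of -111.3 kcal/mol; the two differ by 5.9 kcal/mol, with the chloro member the lower. On paper, the chloro member's reaction forwards and the hydrogen member's backwards add up to an exchange, whose energy is the chloro member's reaction energy less the hydrogen member's. As the kind of energy changes, the hydrogen member's reaction energy shifts by +6.6 kcal/mol, the chloro member's by +5.7 kcal/mol; the difference between the two changes by 0.9 kcal/mol, from -5.0 kcal/mol to -5.9 kcal/mol. In this class, where 114 pairs of 136 reactions are counted, the median sizes are 5.7 kcal/mol for the shift of a reaction energy and 0.2 kcal/mol for the change of a difference; in eight pairs out of ten the change stays at 0.3 kcal/mol or less; 87 pairs can be ranked in electronic energy, and in the zero-point-corrected energy the ranking is unchanged in 86, reversed in none and lost, as too close, in 1; this pair is part of that count. If the pair is a new one of this class, the difference in the zero-point-corrected energy can be put equal to the one in electronic energy, a rule that is off by 0.3 kcal/mol or less eight times out of ten; the ranking is kept in 86 of 87 ranked pairs; one reaction energy alone shifts by 5.7 kcal/mol in the median, at least double the 0.2 kcal/mol of a difference; what is measured is the change of the kind of energy, not the error of the harmonic treatment. Held against that rule, this pair's difference changes by 0.9 kcal/mol, outside the rule's 0.3 kcal/mol; in electronic energy as in the zero-point-corrected energy, the lower reaction energy belongs to the chloro member.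

How often such an estimate holds was counted on some computed cases of the class; for further cases it may hold less often.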